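`CC(C)/[N:5]=[C:4](\C)[N-:1][N+:9]#[C:8]C`

An isopropyl group sits on N5 and a methyl group on C8 in the step `CC(C)/[N:5]=[C:4](\C)[N-:1][N+:9]#[C:8]C>>CC(C)[n:5]1[c:8](C)[n:9][n:1][c:4]1C`. The step drawn here, read from left to right, is a ring closure of an N-imidoyl nitrile imine to a 4H-1,2,4-triazole. A second methyl group stands on C4, the carbon bonded to both N1 and N5. The reactant is an open chain. In it, N5 is singly bonded to the central carbon of the isopropyl group and doubly bonded to C4. N1 carries a formal negative charge and has single bonds to C4 and N9. N9 carries a formal positive charge and is triply bonded to C8, which has its methyl group as its other partner. The two formal charges cancel, and the molecule is neutral overall. The product is a five-membered ring of three nitrogen atoms and two carbon atoms, drawn with no formal charge. The one new bond is C8-N5, which closes the ring and gives N5 three bonds to carbon. No link between two atoms is lost; the other changes are changes of bond order. In a drawing with localised bonds, C4-N5 drops to a single bond, N1-C4 rises to a double bond, and C8-N9 is a triple bond on the reactant side and a double bond on the product side. Both levels are run on one set of geometries, from B3LYP-D3(BJ)/def2-SVP; a reaction energy is the difference between the reactant and the product, each at its lowest located minimum; all energies are electronic energies in the gas phase. The reaction energy of this step is -58.8 kcal/mol at M06-2X/def2-TZVP, -62.2 kcal/mol at ωB97M-V/def2-TZVP, a shift of -3.4 kcal/mol. Over 33 counted steps of this class, the same change of level shifts the reaction energy by -3.8 kcal/mol in the median, by -4.3 kcal/mol to -3.4 kcal/mol in eight of ten; among those counted, this step lies at the upper end of that span. On a further step of the class, take 3.8 kcal/mol off its reaction energy at M06-2X/def2-TZVP to estimate the one at ωB97M-V/def2-TZVP, allowing 0.5 kcal/mol, that span's farthest reach from its median; what the margin covers is the shift's spread among the counted steps, not the error of either level. For this step the rule yields -58.8 kcal/mol less 3.8 kcal/mol, that is -62.6 kcal/mol; the value computed at ωB97M-V/def2-TZVP is -62.2 kcal/mol, 0.4 kcal/mol away, inside the margin.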